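`Cc1ccc(/[CH:9]=[CH:3]/[CH2:2][O:4][C:7](C(Cl)(Cl)Cl)=[NH:8])cc1`

C9 carries the para-methylphenyl ring and a double bond to C3. C2 is a methylene next to C3 and bound to O4. O4 links to C7, which also bears the trichloromethyl group and a double bond to N8, and N8 carries one hydrogen. As drawn: `Cc1ccc(/[CH:9]=[CH:3]/[CH2:2][O:4][C:7](C(Cl)(Cl)Cl)=[NH:8])cc1>>Cc1ccc([C@H:9]([CH:3]=[CH2:2])[NH:8][C:7](C(Cl)(Cl)Cl)=[O:4])cc1`.

As drawn, from left to right, this step is a [3,3]-sigmatropic rearrangement of an allylic imidate to an amide (the Overman type).

N8-C9 forms and O4-C2 breaks. C7-O4 rises to a double bond and N8-C7 drops to a single bond. C2-C3 rises to a double bond and C3-C9 drops to a single bond. The reacting atoms make a ring of six atoms, a chair at the transition state.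

The forecaster reasoned that O4-C2 would break ahead of the making of N8-C9. Positive charge should then build on the allyl fragment, especially at C9. The forecaster expected the electron-rich ring on C9 to ease the barrier. The trichloromethyl group was thought to stabilise the negative imidate fragment. The forecaster reasoned that a concerted cyclic process would still limit how easy the step could be. For the overall energy, the forecaster reasoned that exchanging the carbon-nitrogen double bond for a carbon-oxygen double bond would be a large gain. The lost conjugation between ring and alkene should work against that gain, and the new benzylic carbon-nitrogen bond should help. The forecaster expected a clearly downhill step.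

How high is the saddle point, then? Barriers are counted from the reactant at its lowest located minimum; unless something else is named they are given in electronic energy, in the gas phase, at ωB97M-V/def2-TZVP//B3LYP-D3(BJ)/def2-SVP. Start from the bare electronic energy: the calculation has a barrier in electronic energy above the reactant at its lowest located minimum at ωB97M-V/def2-TZVP//B3LYP-D3(BJ)/def2-SVP in the gas phase that comes to 34.2 kcal/mol. The blind forecast of 25.0 kcal/mol for the barrier in electronic energy above the reactant at its lowest located minimum at ωB97M-V/def2-TZVP//B3LYP-D3(BJ)/def2-SVP in the gas phase lies 9.2 kcal/mol under the calculated value.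

Now walk through the kinds of energy. Counting zero-point energy, the climb comes out as a barrier in electronic energy with zero-point energy above the reactant at its lowest located minimum at ωB97M-V/def2-TZVP//B3LYP-D3(BJ)/def2-SVP in the gas phase that comes to 32.8 kcal/mol. The enthalpy of activation is the heat content of the saddle point minus that of the reactant, taken at constant pressure. Next comes a barrier in enthalpy above the reactant at its lowest located minimum at ωB97M-V/def2-TZVP//B3LYP-D3(BJ)/def2-SVP in the gas phase that comes to 32.4 kcal/mol. Free energy in the harmonic treatment shows a barrier in free energy (harmonic, 1 atm) above the reactant at its lowest located minimum at ωB97M-V/def2-TZVP//B3LYP-D3(BJ)/def2-SVP in the gas phase that comes to 33.8 kcal/mol. Treating the low modes separately brings a barrier in free energy (low modes after Grimme, 1 atm) above the reactant at its lowest located minimum at ωB97M-V/def2-TZVP//B3LYP-D3(BJ)/def2-SVP in the gas phase that comes to 33.5 kcal/mol. The standard state is the remaining choice, with a barrier in free energy (harmonic, 1 M) above the reactant at its lowest located minimum at ωB97M-V/def2-TZVP//B3LYP-D3(BJ)/def2-SVP in the gas phase that comes to 33.8 kcal/mol and a barrier in free energy (low modes after Grimme, 1 M) above the reactant at its lowest located minimum at ωB97M-V/def2-TZVP//B3LYP-D3(BJ)/def2-SVP in the gas phase that comes to 33.5 kcal/mol.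

What about the zero? This step has one reactant molecule, so there are no partners to separate. The reactant end of the path is a starting point of its own. Counted from there, the calculation has a barrier in electronic energy above the minimum at the reactant end of the path at ωB97M-V/def2-TZVP//B3LYP-D3(BJ)/def2-SVP in the gas phase that comes to 34.3 kcal/mol.

Last, where the step leads. The path ends on a reaction energy of -13.3 kcal/mol in electronic energy between the minima at the two ends of the path at ωB97M-V/def2-TZVP//B3LYP-D3(BJ)/def2-SVP in the gas phase. The same two ends carry a reaction energy of -13.3 kcal/mol in electronic energy between the minima at the two ends of the path at B3LYP-D3(BJ)/def2-SVP in the gas phase. The relaxed molecules have a reaction energy of -15.0 kcal/mol in electronic energy between the separate, relaxed molecules of the two sides at ωB97M-V/def2-TZVP//B3LYP-D3(BJ)/def2-SVP in the gas phase. The blind forecast of -16.0 kcal/mol for the reaction energy in electronic energy between the separate, relaxed molecules of the two sides at ωB97M-V/def2-TZVP//B3LYP-D3(BJ)/def2-SVP in the gas phase lies 1.0 kcal/mol under the calculated value and counts as a hit.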